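`COC[C@@H:7]1[CH:8]=[CH:2][C:9]1=O`

Note to self: read the drawing carefully. A methoxymethyl group and one hydrogen sit on C7, the ring carbon bonded to the carbonyl carbon C9; C9 carries the ketone oxygen; C8 and C2, joined by the ring's double bond, carry one hydrogen each. Drawn out, the step is `COC[C@@H:7]1[CH:8]=[CH:2][C:9]1=O>>COC/[CH:7]=[CH:8]/[CH:2]=[C:9]=O`. The step drawn here, read from left to right, is an electrocyclic ring opening of a cyclobutenone to a vinylketene. The reactant is a four-membered ring of C7, C8, C2 and C9, with C7 as its one stereocentre. The C9-C7 bond breaks, opening the ring. C8-C7 rises to a double bond, C2-C8 drops to a single bond, and C9-C2 rises to a double bond. The product is an open chain with C9 doubly bonded to both C2 and oxygen, the ketene unit. Its C7-C8 double bond is drawn trans, and C7 is no longer a stereocentre. A barrier is counted from the reactant at its lowest located minimum; barriers are told in electronic energy, at B3LYP-D3(BJ)/def2-SVP; the structures are the gas-phase ones throughout, and a solvent model is laid on them in single-point calculations. For this step a barrier of 25.5 kcal/mol in the gas phase stands beside one of 26.8 kcal/mol in a conductor-like polarizable continuum model of acetonitrile, and the shift is +1.3 kcal/mol. Taking the 919 counted steps of the class together, the median shift of the barrier is +1.4 kcal/mol; eight of ten lie between +0.4 kcal/mol and +2.1 kcal/mol; this step, itself counted, lies within that span. As for a further step of this class, its barrier in the gas phase plus 1.4 kcal/mol stands for the one in the conductor-like model of acetonitrile, in most cases within 1.0 kcal/mol, the farthest that the span runs from its median; the margin is as wide as the shift scatters in the class and says nothing of a model's accuracy; with 1.0 kcal/mol of margin on 1.4 kcal/mol, eight cases of ten share the sign of the shift, while its size runs from +0.4 kcal/mol to +2.1 kcal/mol. Carried out on this step, the rule gives 25.5 kcal/mol plus 1.4 kcal/mol, that is 26.9 kcal/mol; the calculation in the conductor-like model of acetonitrile gives 26.8 kcal/mol; the two lie 0.1 kcal/mol apart, inside the margin; without the 1.4 kcal/mol of the rule the gap is 1.3 kcal/mol.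

How often such an estimate holds was counted on some computed cases of the class; for further cases it may hold less often.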